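`C[SiH:7](C)[C:5](c1cccc(C#N)c1)=[O:2]`

Two methyl groups and a hydrogen sit on the silicon atom Si7 in `C[SiH:7](C)[C:5](c1cccc(C#N)c1)=[O:2]`, and the fourth bond of Si7 runs to the carbonyl carbon C5. Beside Si7, C5 carries the oxygen O2 through a double bond and a benzene ring through a single bond; that ring bears a cyano group meta to C5. The other side of the reaction is `C[SiH:7](C)[O:2][C:5]c1cccc(C#N)c1`. The step drawn here, read from left to right, is a 1,2-shift of silicon from carbon to oxygen in an acylsilane. In the reactant, O2 has C5 as its sole partner. Si7-C5 breaks and Si7-O2 forms, as Si7 passes from C5 to O2. C5-O2 drops to a single bond, and O2 becomes a bridging oxygen between Si7 and C5. In the product, C5 has two bonds, one to O2 and one to the benzene ring, and it carries no hydrogen: as drawn, it is a neutral divalent carbon, a carbene carbon bearing a silyloxy group. As its zero a barrier has the reactant at its lowest located minimum; nothing was optimised in a solvent model: the gas-phase geometries are kept, and the energy in such a model is computed on them as they are; barriers are told in electronic energy, at B3LYP-D3(BJ)/def2-SVP. This step's barrier stands at 36.8 kcal/mol in the gas phase and at 37.4 kcal/mol in a conductor-like polarizable continuum model of toluene; that makes a shift of +0.6 kcal/mol. Among the steps counted for the class, 105 in all, this change of medium moves the barrier by +0.5 kcal/mol in the median; +0.1 kcal/mol to +0.9 kcal/mol covers eight of ten steps; this step belongs to those counted and lies within that span. Should a further step of the class come up, its barrier in the gas phase plus 0.5 kcal/mol stands for the one in the conductor-like model of toluene; the margin that goes with the estimate is 0.4 kcal/mol, the span's greatest distance from the median; the margin tells how well the one medium's barrier can stand in for the other's, nothing on the continuum model's accuracy; the margin of this class is larger than half of its median shift (0.4 kcal/mol against 0.5 kcal/mol): in eight of ten counted steps the barrier shifts the same way, by +0.1 kcal/mol at one end and +0.9 kcal/mol at the other. This step's barrier by the rule is 36.8 kcal/mol plus 0.5 kcal/mol, which is 37.3 kcal/mol, and the calculation in the conductor-like model of toluene has 37.4 kcal/mol; the two lie 0.1 kcal/mol apart, inside the margin; with nothing added the gap would be 0.6 kcal/mol.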